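Start with what the drawing shows: `CC(=O)[C:1]#[N+:4][O-:9].CN(C)[C:6]#[C:5]C>>CC(=O)[c:1]1[n:4][o:9][c:5](C)[c:6]1N(C)C`. An acetyl group sits on C1, a dimethylamino group sits on C6, and a methyl group sits on C5. Two bonds form, C1-C6 and O9-C5. The ring of the product holds five atoms: C1, N4, O9, C5 and C6. As drawn, from left to right, this step is a 1,3-dipolar cycloaddition of a nitrile oxide to an alkyne.

What can be said before any energy is known? Only what a forecaster reasoned from these structures. The forecaster reasoned that the acetyl group would pull density out of the dipole and that the dimethylamino group would push density into the triple bond. It expected the two ends to meet with little distortion and expected charge transfer to ease the climb. The forecaster also reasoned that two pi bonds would be traded for two sigma bonds and that the new ring would add further stabilisation.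

How high is the climb, then, and from where is it counted? Energies are given in electronic energy at ωB97M-V/def2-TZVP//B3LYP-D3(BJ)/def2-SVP in the gas phase and a barrier is counted from the complex of the two partners, unless something else is named. The calculation gives a barrier of 23.5 kcal/mol at ωB97M-V/def2-TZVP//B3LYP-D3(BJ)/def2-SVP in the gas phase, in electronic energy, above the complex of the two partners. On the height of this climb, the blind forecast of 9.0 kcal/mol for the barrier in electronic energy above the complex of the two partners at ωB97M-V/def2-TZVP//B3LYP-D3(BJ)/def2-SVP in the gas phase proved 14.5 kcal/mol too low.

Is that bare electronic number the whole answer, though? The other kinds of energy have to be asked in turn. Zero-point energy enters with a barrier of 23.4 kcal/mol at ωB97M-V/def2-TZVP//B3LYP-D3(BJ)/def2-SVP in the gas phase, in electronic energy with zero-point energy, above the complex of the two partners. Enthalpy comes next, with a barrier of 22.3 kcal/mol at ωB97M-V/def2-TZVP//B3LYP-D3(BJ)/def2-SVP in the gas phase, in enthalpy, above the complex of the two partners. Free energy, taken harmonically, yields a barrier of 27.7 kcal/mol at ωB97M-V/def2-TZVP//B3LYP-D3(BJ)/def2-SVP in the gas phase, in free energy (harmonic, 1 atm), above the complex of the two partners. With the other standard state, the count comes to a barrier of 27.7 kcal/mol at ωB97M-V/def2-TZVP//B3LYP-D3(BJ)/def2-SVP in the gas phase, in free energy (harmonic, 1 M), above the complex of the two partners.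

What about the softest vibrations? The treatment of low modes after Grimme gives each vibration an entropy between that of a harmonic oscillator and that of a free rotor, the softer the vibration the closer to the rotor, while zero-point energy and enthalpy stay harmonic. This treatment arrives at a barrier of 25.7 kcal/mol at ωB97M-V/def2-TZVP//B3LYP-D3(BJ)/def2-SVP in the gas phase, in free energy (low modes after Grimme, 1 atm), above the complex of the two partners. Its counterpart for the other standard state is a barrier of 25.7 kcal/mol at ωB97M-V/def2-TZVP//B3LYP-D3(BJ)/def2-SVP in the gas phase, in free energy (low modes after Grimme, 1 M), above the complex of the two partners.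

Does the electronic number depend on the method chosen? The geometries can stay put while the method changes. Level after level on the same structures (the saddle point and the minima on both sides, from B3LYP-D3(BJ)/def2-SVP), the barrier in electronic energy above the complex of the two partners in the gas phase reads 20.3 kcal/mol at B3LYP-D3(BJ)/def2-SVP, 20.5 kcal/mol at B3LYP-D3(BJ)/def2-TZVP, 26.8 kcal/mol at M06-2X/def2-TZVP, 20.9 kcal/mol at PBE0-D3(BJ)/def2-SVP and 23.5 kcal/mol at ωB97M-V/def2-TZVP. Take the basis set by itself: in electronic energy in the gas phase, the change from B3LYP-D3(BJ)/def2-SVP to B3LYP-D3(BJ)/def2-TZVP//B3LYP-D3(BJ)/def2-SVP moves the barrier, counted from the complex of the two partners, by 0.2 kcal/mol: the two values count as about the same. A change of functional comes next: in electronic energy in the gas phase, the change from B3LYP-D3(BJ)/def2-SVP to PBE0-D3(BJ)/def2-SVP//B3LYP-D3(BJ)/def2-SVP moves the barrier, counted from the complex of the two partners, by 0.6 kcal/mol: the two values count as about the same. In electronic energy in the gas phase, the change from B3LYP-D3(BJ)/def2-SVP to M06-2X/def2-TZVP//B3LYP-D3(BJ)/def2-SVP raises the barrier, counted from the complex of the two partners, by 6.5 kcal/mol.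

One question remains: where does the step lead? The step has a reaction energy of -74.5 kcal/mol at B3LYP-D3(BJ)/def2-SVP in the gas phase, in electronic energy, between the minima at the two ends of the path. The calculation finds a reaction energy of -82.2 kcal/mol at ωB97M-V/def2-TZVP//B3LYP-D3(BJ)/def2-SVP in the gas phase, in electronic energy, between the minima at the two ends of the path. The blind forecast of -75.0 kcal/mol for the reaction energy in electronic energy between the minima at the two ends of the path at ωB97M-V/def2-TZVP//B3LYP-D3(BJ)/def2-SVP in the gas phase proved 7.2 kcal/mol too high.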